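`C[C@@H:1]1[C:7](c2ccc(Br)cc2)=[CH:5][CH2:3][S:9]1(=O)=O`

A: Two bonds have to break, C1-S9 and C3-S9, and no bond forms as drawn. C1-C7 rises to a double bond, C5-C3 rises to a double bond, and C7-C5 drops to a single bond.

B: What does the starting material look like?

A: The drawn ring has five atoms, one of them sulfur. C1 carries the methyl group, C7 carries the bromophenyl group, and C3 is a methylene carbon bonded to S9. S9 carries two oxygens, and it leaves with both of them as `O=S=O`.

B: Both paths change the same five bonds, then. Where is the fork?

A: In the name of the double bond C1-C7, with the methyl group on C1 and, on C7, the bromophenyl group and C5. One path is the E-alkene path, `C[C@@H:1]1[C:7](c2ccc(Br)cc2)=[CH:5][CH2:3][S:9]1(=O)=O>>C/[CH:1]=[C:7](/c1ccc(Br)cc1)[CH:5]=[CH2:3].O=[S:9]=O`. The other is the Z-alkene path, `C[C@H:1]1[C:7](c2ccc(Br)cc2)=[CH:5][CH2:3][S:9]1(=O)=O>>C/[CH:1]=[C:7](\c1ccc(Br)cc1)[CH:5]=[CH2:3].O=[S:9]=O`. The starting materials drawn for the two paths are mirror images, and either enantiomer can take either path.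

B: That leaves two open questions. Which of the two has the lower barrier, and what sets the two transition states apart?

A: Take the barriers now, from the one common zero. Heights need a convention: energies are given in electronic energy at ωB97M-V/def2-TZVP//B3LYP-D3(BJ)/def2-SVP in the gas phase, unless something else is named, and a barrier is counted from the reactant at its lowest located minimum.

B: Then give me the E-alkene path and the Z-alkene path side by side.

A: In the calculation, from the Z-alkene path to the E-alkene path the barrier in electronic energy above the reactant at its lowest located minimum at ωB97M-V/def2-TZVP//B3LYP-D3(BJ)/def2-SVP in the gas phase goes up by 4.8 kcal/mol, from 32.7 kcal/mol to 37.5 kcal/mol.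

B: And the verdict on those two heights?

A: The Z-alkene path is favoured over the E-alkene path, of the paths computed.

B: Now the transition states themselves. What do we compare them by?

A: By the bonds and atoms that change, and for those, bond orders are Wiberg bond orders in the IAO basis and charges are IAO charges, at B3LYP-D3(BJ)/def2-SVP.

B: Where does each transition state stand on its path?

A: The transition state is central in both paths.

B: Do the paths part at the two breaking bonds, or at the charges on C1, C3 and S9?

A: The optimised structures give a plain answer: the two paths are about the same in the share of its change in bond order that C1-S9 has made, the share of its change in bond order that C3-S9 has made, the charge on C1, the charge on C3 and the charge on S9, all at the transition state.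

B: Look inside one of them, then. At the E-alkene saddle point, which of the two sulfur bonds has gone further?

A: Of the two bonds to S9, at the E-alkene transition state, C1-S9 is less advanced than C3-S9.

B: What about the far end of each path, with the two molecules apart?

A: Each path ends in `O=S=O` and a product with two carbon-carbon double bonds, and the products differ only in the name of C1-C7. Between the two sides, the reaction energy in electronic energy between the separate, relaxed molecules of the two sides at ωB97M-V/def2-TZVP//B3LYP-D3(BJ)/def2-SVP in the gas phase on the Z-alkene path, 18.1 kcal/mol, is lower than that on the E-alkene path, 19.5 kcal/mol.

B: One last look at the barriers. How do they read with the method that gave the geometries?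

A: With that method, the barrier in electronic energy above the reactant at its lowest located minimum at B3LYP-D3(BJ)/def2-SVP in the gas phase on the E-alkene path, 23.4 kcal/mol, is higher than that on the Z-alkene path, 20.2 kcal/mol.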